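`c1ccc([CH:2]=[N+:5]=[N-:8])cc1.C1COC([C:6]#[CH:9])O1`

What happens to the barrier of this ring closure when the group on C6 of the alkyne is changed from 1,3-dioxolan-2-yl to 4-pyridyl?

Start with what is drawn, taking the 1,3-dioxolan-2-yl case as the model: `c1ccc([CH:2]=[N+:5]=[N-:8])cc1.C1COC([C:6]#[CH:9])O1>>c1ccc([C@@H:2]2[N:5]=[N:8][CH:9]=[C:6]2C2OCCO2)cc1`. The diazo compound `[N-:8]=[N+:5]=[CH:2]c1ccccc1` has a phenyl ring and a hydrogen on its carbon C2, and N5 stands between C2 and the terminal nitrogen N8. In the alkyne, C9 carries a hydrogen and C6 carries the group that varies. Two bonds form, C2-C6 and N8-C9, and the product holds a ring of five atoms.

Now compare the two alkynes. In `[CH:9]#[C:6]C1OCCO1` the atom on C6 is a saturated ring carbon bearing two oxygens. In `C#Cc1ccncc1` it is a carbon of a pyridine ring. The change therefore sits directly on an atom that gains a bond.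

The forecaster reasoned that a 4-pyridyl ring conjugated with the triple bond would pull the alkyne's empty orbital down toward the filled orbital of the diazo compound. It reasoned that the 1,3-dioxolan-2-yl group would withdraw only through its two oxygens and would have no conjugation to offer. The forecaster expected the 4-pyridyl member to have the lower barrier and guessed a size for the gap.

For the energies, the level is ωB97M-V/def2-TZVP//B3LYP-D3(BJ)/def2-SVP in the gas phase, the energies are given in electronic energy and a barrier is counted from the complex of the two partners, unless something else is named. The blind forecast that the 4-pyridyl member would have the lower barrier does not hold: the barrier in electronic energy above the complex of the two partners at ωB97M-V/def2-TZVP//B3LYP-D3(BJ)/def2-SVP in the gas phase for the 4-pyridyl member, 21.0 kcal/mol, is higher than that for the 1,3-dioxolan-2-yl member, 17.9 kcal/mol. The blind forecast of 2.5 kcal/mol for the gap by which the 4-pyridyl member would lie below the other, both barriers taken in electronic energy above the complex of the two partners at ωB97M-V/def2-TZVP//B3LYP-D3(BJ)/def2-SVP in the gas phase, came out 5.6 kcal/mol too large. Going from one member to the other, the barrier in electronic energy above the complex of the two partners at ωB97M-V/def2-TZVP//B3LYP-D3(BJ)/def2-SVP in the gas phase of the 1,3-dioxolan-2-yl member lies 3.1 kcal/mol below that of the 4-pyridyl member.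

Now take each transition state, one bond at a time. By bond order is meant the Wiberg bond order in the IAO basis, by charge the IAO charge, at B3LYP-D3(BJ)/def2-SVP. The changed group stands on C6. The bond to ask about next is C2-C6, the one that forms at that atom. In the optimised structures, C2-C6 at the transition state of the 1,3-dioxolan-2-yl member, 2.24 Å, is shorter than that bond at the transition state of the 4-pyridyl member, 2.32 Å. Then comes the bond at the terminal carbon. Here N8-C9 at the transition state of the 4-pyridyl member, 2.13 Å, is shorter than that bond at the transition state of the 1,3-dioxolan-2-yl member, 2.27 Å. For the pyridine case on its own, N8-C9 and C2-C6 are about equally far along at the transition state of the 4-pyridyl member.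

Stay on C6 for a moment and look at its charge. Between the two saddle points, the charge on C6 at the transition state of the 1,3-dioxolan-2-yl member, -0.10 e, is more negative than that at the transition state of the 4-pyridyl member, -0.06 e. On the other reacting atoms, the two members are about the same in the charge on C2, the charge on N8 and the charge on C9, all at the transition state. As for the place on the path, the transition state is early in both members. Beyond the saddle point the path reaches the ring of the product, and the reaction energy in electronic energy between the minima at the two ends of the path at ωB97M-V/def2-TZVP//B3LYP-D3(BJ)/def2-SVP in the gas phase for the 1,3-dioxolan-2-yl member, -50.9 kcal/mol, is lower than that for the 4-pyridyl member, -46.1 kcal/mol.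

And how does the barrier go with the C2-C6 distance at the transition state?

In this pair the lower barrier in electronic energy above the complex of the two partners at ωB97M-V/def2-TZVP//B3LYP-D3(BJ)/def2-SVP in the gas phase goes with the shorter C2-C6 distance at the transition state.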